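The starting material `CC(=O)N/[C:6](=[CH:9]/[CH:7]=[CH2:5])[CH:2]=[CH2:1]` is an open chain of six carbons carrying three double bonds, and the acetamide nitrogen is attached to C6. C6 is the branching carbon: on one side it holds the vinyl group made of C2 and C1, on the other it is doubly bonded to C9, which carries the second vinyl group, C7 and C5. The two chain ends, C1 and C5, are both plain methylene ends with no substituent of their own. The amide group is therefore next door to C2 and C9, and it is removed from the two carbons that have to meet.

The product `CC(=O)N[C:6]1=[CH:2][CH2:1][CH2:5][CH:7]=[CH:9]1` is a six-membered ring with two double bonds. Reading one drawing against the other, C5-C1 forms as the only new bond. C5-C7 drops to a single bond, as do C9-C6 and C2-C1. C7-C9 rises to a double bond, and so does C6-C2. The nitrogen stays on C6 throughout, and nothing in the acetyl part is touched.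

That leaves the questions which the drawings cannot settle. How far apart are C1 and C5 at the points along the way, and how much bond is there between them? Where on the path does the transition state lie? How high is the top?

Two conventions are needed for what comes next. On the bonding side, the bond orders are of Wiberg's kind, in the IAO basis and the charges are IAO charges. On the energy side, unless something else is named, an energy here is an electronic energy at B3LYP-D3(BJ)/def2-SVP in the gas phase, and a barrier is counted from the minimum at the reactant end of the path.

The place to look is the gap between the two methylene ends, at the start of the stretch. In the calculation, at 1% of the stretch of the path in which the bonds change the electronic energy at B3LYP-D3(BJ)/def2-SVP in the gas phase is 5.8 kcal/mol above the minimum at the reactant end of the path, with C5-C1 at 2.81 Å (bond order 0.06).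

Does the route pause anywhere between there and the ring? According to the computed profile, the path runs in one stage.

Next comes the same gap in the middle of the stretch, where the distance and the bond order of the new bond can be read beside the energy. There, at 50% of the stretch of the path in which the bonds change the electronic energy at B3LYP-D3(BJ)/def2-SVP in the gas phase is 18.5 kcal/mol above the minimum at the reactant end of the path, with C5-C1 at 2.24 Å (bond order 0.45).

Where is the saddle point itself? On this path the transition state lies at 49% of the stretch of the path in which the bonds change, and judged by how far the bond changes have come, the transition state is central. As for the new bond's own progress, C5-C1 reaches half of its change at 54% of the stretch of the path in which the bonds change.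

What remains is the height of the top. The path's own level gives a barrier of 18.5 kcal/mol in electronic energy above the minimum at the reactant end of the path at B3LYP-D3(BJ)/def2-SVP in the gas phase. A single-point energy on the same geometries yields a barrier of 21.7 kcal/mol in electronic energy above the minimum at the reactant end of the path at ωB97M-V/def2-TZVP//B3LYP-D3(BJ)/def2-SVP in the gas phase.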